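`C[C:7]1(C)[S:8][CH:6]=[CH:9][CH:4]=[C:3]1c1ccccc1>>C[C:7](C)=[C:3](c1ccccc1)/[CH:4]=[CH:9]\[CH:6]=[S:8]`

`C[C:7]1(C)[CH:3]=[CH:4][CH:9]=[CH:6][S:8]1>>C[C:7](C)=[CH:3]/[CH:4]=[CH:9]\[CH:6]=[S:8]`

One class holds both reactions shown: taken from left to right as drawn, either one is a six-electron ring opening of a 2H-thiopyran, in which the bond from sulfur to the saturated ring carbon breaks, to an open-chain thiocarbonyl compound with a cis middle double bond.

The single change between the two structures is the group on C3: a phenyl group in the phenyl member, a hydrogen atom in the hydrogen member. Take the left-hand side of either reaction: a six-membered ring of S8, C6, C9, C4, C3 and C7, with sulfur as the one ring atom that is not carbon and C7 as the saturated ring carbon carrying two methyl groups. The right-hand side of either reaction is an open chain: the two methyl groups stand at one end on C7, and the sulfur stands at the other end on C6. One bond is gone: S8-C7 breaks. No new pair of atoms ends up bonded. The remaining changes are in bonds the two sides share. S8-C6, C7-C3 and C4-C9 each rise to a double bond. C3-C4 and C9-C6 each drop to a single bond. The changed group sits directly on an atom whose bonds change, on both sides of the arrow: on the left on C3 in the ring, between C7 and C4; on the right on C3 in the chain, again between C7 and C4.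

Neither the kind of energy nor the level changes: each number is an electronic reaction energy at B3LYP-D3(BJ)/def2-SVP; for both members the reaction energy is taken between the reactant and the product, each at its lowest located minimum, right-hand side less left-hand side; reaction energies are ranked with their signs, the more negative being the lower, and not ranked at 1.0 kcal/mol or less apart; the same structures, those optimised in the gas phase, are used in both media.

The reaction energies in the gas phase are 15.5 kcal/mol (the phenyl member) and 10.9 kcal/mol (the hydrogen member): the hydrogen member is lower in reaction energy by 4.6 kcal/mol.

The phenyl member's reaction energy in a conductor-like polarizable continuum model of toluene amounts to 15.0 kcal/mol, the hydrogen member's to 9.6 kcal/mol; the difference comes to 5.4 kcal/mol, and the lower value belongs to the hydrogen member.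

The difference, the hydrogen member's reaction energy less the phenyl member's, is itself a reaction energy: that of a formal exchange, the hydrogen member's reaction run forwards and the phenyl member's run backwards.

The phenyl member's reaction energy shifts by -0.5 kcal/mol between the gas phase and the conductor-like model of toluene; the hydrogen member's shifts by -1.3 kcal/mol; the difference was -4.6 kcal/mol and becomes -5.4 kcal/mol: a change of 0.8 kcal/mol.

Within the class (222 counted pairs from 205 reactions), the median sizes are 0.7 kcal/mol for the shift of a reaction energy and 0.3 kcal/mol for the change of a difference; in eight pairs out of ten the change stays at 0.6 kcal/mol or less; a lower member can be named in the gas phase in 181 pairs: in the conductor-like model of toluene the same member is lower in 177, the other in none, and the call is too close in 4; this pair was itself counted.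

If a further pair from the class is to be judged, the difference in the gas phase is kept as the estimate in the conductor-like model of toluene, with 0.6 kcal/mol either way covering eight cases out of ten; the ranking is kept in 177 of 181 ranked pairs; one reaction energy alone shifts by 0.7 kcal/mol in the median, at least double the 0.3 kcal/mol of a difference; agreement between the two settings is counted; the accuracy of the continuum model is a separate matter.

The rule, applied to this pair, misses by 0.8 kcal/mol, outside the 0.6 kcal/mol allowed; and the hydrogen member keeps the lower reaction energy from the gas phase to the conductor-like model of toluene.

How often such an estimate holds was counted on some computed cases of the class; for further cases it may hold less often.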